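Student: When the four-membered ring in my ketone opens, what do I look for to compare the Z-alkene path and the E-alkene path?

Tutor: How high is the barrier on each path, given that both break the very same bond? Start with the drawings. The Z-alkene path runs `CO[C@H:8]1[C:3](=O)[CH:7]=[C:5]1Oc1ccccc1>>CO/[CH:8]=[C:5](\Oc1ccccc1)[CH:7]=[C:3]=O`, and the E-alkene path runs `CO[C@@H:8]1[C:3](=O)[CH:7]=[C:5]1Oc1ccccc1>>CO/[CH:8]=[C:5](/Oc1ccccc1)[CH:7]=[C:3]=O`. The two reactant drawings are mirror images, but either enantiomer can take either path. Now read the ring in the reactant `CO[C@H:8]1[C:3](=O)[CH:7]=[C:5]1Oc1ccccc1`. It has four atoms: C3, C7, C5 and C8. C3 carries the carbonyl oxygen, C8 carries the methoxy group and a hydrogen, and C5 carries the phenoxy group. C5 and C7 share the ring double bond.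

On both paths, C3-C8 breaks and the ring is gone. By bond order is meant the Wiberg bond order in the IAO basis, at B3LYP-D3(BJ)/def2-SVP. Turn to the products and compare them with the ring. C3-C7 rises to a double bond. C3 now stands between two double bonds, one to C7 and one to its oxygen, and this is the ketene end. C5-C8 rises to a double bond, and this is the new alkene. C7-C5 drops to a single bond. The methoxy group and the phenoxy group stay on their carbons throughout.

The two paths part only in the name of that new alkene: the Z-alkene product is `CO/C=C(/C=C=O)Oc1ccccc1`, and the E-alkene product is `CO/C=C(\C=C=O)Oc1ccccc1`. Two questions are open. How long is the breaking bond when each path reaches its transition state? And how high does each barrier stand?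

Take the geometry to begin with. The calculation finds C3-C8 measuring 2.13 Å at the Z-alkene transition state. On the E-alkene path, the optimised saddle point has C3-C8 measuring 2.15 Å at the E-alkene transition state. Where do these two saddle points stand along their paths? The transition state is central in both paths.

Now for the energies. What follows is electronic energy at ωB97M-V/def2-TZVP on geometries from B3LYP-D3(BJ)/def2-SVP in the gas phase wherever nothing else is named, with each barrier counted from the reactant at its lowest located minimum. For the two barriers, going from the Z-alkene path to the E-alkene path raises the barrier in electronic energy above the reactant at its lowest located minimum at ωB97M-V/def2-TZVP//B3LYP-D3(BJ)/def2-SVP in the gas phase by 9.0 kcal/mol, from 24.3 kcal/mol to 33.3 kcal/mol. As for the verdict, the Z-alkene path is favoured over the E-alkene path, of the paths computed.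

What do the two transition states show when set side by side? C3-C8 at the Z-alkene transition state, 2.13 Å, and that bond at the E-alkene transition state, 2.15 Å, are about the same.

And what of the two ends of the paths, from reactant to product? The reaction energy in electronic energy between the reactant and the product, each at its lowest located minimum at ωB97M-V/def2-TZVP//B3LYP-D3(BJ)/def2-SVP in the gas phase on the Z-alkene path, 3.1 kcal/mol, is higher than that on the E-alkene path, 0.9 kcal/mol.

Finally, here are the barriers once again, from the calculation that supplied the geometries: the barrier in electronic energy above the reactant at its lowest located minimum at B3LYP-D3(BJ)/def2-SVP in the gas phase on the E-alkene path, 30.9 kcal/mol, is higher than that on the Z-alkene path, 21.5 kcal/mol.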